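In the ring of `COC(=O)[c:2]1[n:8][n:10][cH:5][n:3][n:9]1`, C2 carries the ester group and C5 carries a hydrogen; N8 and N9 flank C2, while N3 and N10 flank C5. In `[CH:4]#[C:11]COC`, C4 is the terminal carbon with its hydrogen, and C11 carries the methoxymethyl group. The step as drawn is `COC(=O)[c:2]1[n:8][n:10][cH:5][n:3][n:9]1.COC[C:11]#[CH:4]>>COC[C:11]1=[CH:4][C@:2]2(C(=O)OC)[N:8]=[N:10][C@H:5]1[N:3]=[N:9]2`. Two bonds form, C2-C4 and C5-C11, and C4 and C11 then bridge C2 and C5. In `COC[C:11]1=[CH:4][C@:2]2(C(=O)OC)[N:8]=[N:10][C@H:5]1[N:3]=[N:9]2`, N3-N9 and N8-N10 are drawn as double bonds, and C4-C11 is drawn as a double bond too.

As drawn, from left to right, this step is a Diels-Alder reaction of an azine with an alkyne.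

The forecaster reasoned that the ester group on C2 would lower the empty orbital of the ring. It expected the frontier orbitals to place the terminal carbon C4 onto C2, and it expected C2-C4 to lead C5-C11. Both bonds should form in one concerted event through a single transition state. For the barrier, the forecaster reasoned that an alkyne would react less readily than an alkene and that a simple ester would give limited activation. The forecaster expected a central transition state, pairing a leading bond with a trailing one.

Unless something else is named, an energy here is an electronic energy at B3LYP-D3(BJ)/def2-SVP in the gas phase and a barrier is counted from the complex of the two partners. Bond orders are Wiberg bond orders in the IAO basis and charges are IAO charges.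

The atoms to watch are C2 and C4, and with them C5 and C11. 1% of the way along the stretch of the path in which the bonds change, the electronic energy at B3LYP-D3(BJ)/def2-SVP in the gas phase lies 8.5 kcal/mol above the complex of the two partners; C2-C4 measures 2.57 Å (bond order 0.06), C5-C11 measures 2.67 Å (0.05).

Where does the transition state lie? The transition state is reached at 42% of the stretch of the path in which the bonds change. On the place of that point, the blind forecast that the transition state would be central does not hold: early or late is judged here by the bond orders: on average the two forming bonds have come 30% of their way at the transition state (early under 40%, late over 60%), which makes it early; the place on the way, in per cent of the stretch, is a second measure.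

How do C2-C4 and C5-C11 stand against each other there? At the transition state, C2-C4 and C5-C11 are about equally far along.

Do the two bonds change one after the other, or together? The blind forecast that C2-C4 would change before C5-C11 along the path does not hold: along the path C2-C4 and C5-C11 change together. C2-C4 has made half of its change by 55% of the stretch of the path in which the bonds change, and C5-C11 has made half of its change by 58% of that stretch.

How high is the climb to the transition state? The calculation puts it at a 19.9 kcal/mol barrier above the complex of the two partners, in electronic energy at ωB97M-V/def2-TZVP//B3LYP-D3(BJ)/def2-SVP in the gas phase. Beside it stands a 17.8 kcal/mol barrier above the complex of the two partners, in electronic energy at B3LYP-D3(BJ)/def2-SVP in the gas phase. The blind forecast of 22.0 kcal/mol for the barrier in electronic energy above the complex of the two partners at B3LYP-D3(BJ)/def2-SVP in the gas phase was 4.2 kcal/mol too high.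

Now the shape of the path as a whole. The blind forecast that the path would run in one stage holds: the path has a single stage.

The point to read next concerns C2-C4 and C5-C11 again. 98% of the way along the stretch of the path in which the bonds change, the electronic energy at B3LYP-D3(BJ)/def2-SVP in the gas phase lies 29.1 kcal/mol below the complex of the two partners; C2-C4 measures 1.57 Å (bond order 0.97), C5-C11 measures 1.55 Å (0.96). At 98% of that stretch the path is not yet at its end: the energy there lies 7.6 kcal/mol above the minimum at the product end of the path. Next comes a -36.7 kcal/mol reaction energy between the minima at the two ends of the path, in electronic energy at B3LYP-D3(BJ)/def2-SVP in the gas phase.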